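`C[N+:8](C)([O-:5])[CH2:4]/[CH:3]=[CH:2]/C1CC1>>C[N:8](C)[O:5][C@@H:2](C1CC1)[CH:3]=[CH2:4]`

`CCC(=O)/[CH:2]=[CH:3]/[CH2:4][N+:8](C)(C)[O-:5]>>CCC(=O)[C@H:2]([CH:3]=[CH2:4])[O:5][N:8](C)C`

Each of the two reactions drawn here, read from left to right, is a [2,3]-Meisenheimer rearrangement of an allylic amine oxide.

The single change between the two structures stands on C2: the cyclopropyl member carries a cyclopropyl group there, bonded through a ring carbon, and the propanoyl member carries a propanoyl group, bonded through its carbonyl carbon. The cyclopropyl group is a ring of three carbon atoms; the propanoyl group is a ketone carbonyl bearing an ethyl group. Everything else is shared. In each reactant, N8 bears two methyl groups and O5, with a formal positive charge on N8 and a formal negative charge on O5. N8 is also bonded to the methylene carbon C4, and C4 to C3, which is joined to C2 by a trans double bond. In both reactions, the C2-O5 bond forms and the C4-N8 bond breaks. C2-C3 drops to a single bond, and C3-C4 rises to a double bond. The changed group stands directly on a reacting atom, C2, which gains the new bond to oxygen. Each product is a neutral hydroxylamine, in which O5 links the dimethylamino nitrogen N8 to C2. C2 now holds a hydrogen, the changed group, O5 and a vinyl group made up of C3 and C4, and it is drawn as a stereocentre.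

Which barrier is the lower is said only for gaps over 1.0 kcal/mol; each structure is the one optimised at B3LYP-D3(BJ)/def2-SVP, whatever the level of its energy; the barriers are given in electronic energy, in the gas phase; both members' barriers are counted from the reactant at its lowest located minimum. At B3LYP-D3(BJ)/def2-SVP one finds a barrier of 9.9 kcal/mol for the cyclopropyl member and of 7.9 kcal/mol for the propanoyl member: the two lie 2.0 kcal/mol apart, and the propanoyl member has the lower barrier. The cyclopropyl member's barrier stands at 20.1 kcal/mol and the propanoyl member's at 19.6 kcal/mol at ωB97M-V/def2-TZVP; with 0.5 kcal/mol between the two, the barriers are too close to call. From B3LYP-D3(BJ)/def2-SVP to ωB97M-V/def2-TZVP the cyclopropyl member's barrier moves by +10.2 kcal/mol and the propanoyl member's by +11.7 kcal/mol: the gap (the propanoyl member's barrier less the cyclopropyl member's) goes from -2.0 kcal/mol to -0.5 kcal/mol and so moves by 1.5 kcal/mol. For the 128 pairs counted in this class, which 81 reactions make up, 11.0 kcal/mol is the median size of a barrier's move and 1.1 kcal/mol that of a gap's; eight of ten gaps move by 1.8 kcal/mol or less; of the 64 pairs with a called gap at B3LYP-D3(BJ)/def2-SVP the order is the same at ωB97M-V/def2-TZVP for 54, the other way round for none and too close to call for 10; this pair is one of those counted. Turning to a further pair of the class, what the gap is at B3LYP-D3(BJ)/def2-SVP serves as the estimate at ωB97M-V/def2-TZVP, and eight of ten stay within 1.8 kcal/mol of that; the barriers themselves move at least twice as far: 11.0 kcal/mol in the median against 1.1 kcal/mol; how true either level is lies outside these numbers. This pair's own move of the gap, 1.5 kcal/mol, lies within the 1.8 kcal/mol that covers eight cases of ten; the propanoyl member has the lower barrier at B3LYP-D3(BJ)/def2-SVP; at ωB97M-V/def2-TZVP the two are too close to call.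

How often such an estimate holds was counted on some computed cases of the class; for further cases it may hold less often.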